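Which atoms make up the ring in which the bonds change at the saddle point? There are six of them, and you can pick all but the moving hydrogen out of the labels in this reaction: `C[CH:9](C)[CH2:7][OH:2].O=[C:1]=[O:8]>>C[CH:9](C)[C:1](=O)[OH:8].[O:2]=[CH2:7]`. In this step, as in every member of its class, a carbon-carbon bond forms, a hydrogen-oxygen bond forms, a carbon-carbon bond breaks, a hydrogen-oxygen bond breaks, a carbon-oxygen single bond becomes a double bond and a carbon-oxygen double bond becomes a single bond; the members are steps that start from two molecules, all from a public data set and recomputed here. The sorting looks at the changing bonds and at which of them share an atom, at nothing beyond in the molecules; the members hold up to 10 non-hydrogen atoms.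

What are you starting from? The first molecule, `C[CH:9](C)[CH2:7][OH:2]`, is isobutyl alcohol, a primary alcohol. Its C9 carries two methyl groups and one hydrogen and is bonded to the methylene carbon C7. That carbon bears the oxygen O2, and O2 bears the hydrogen H2. The second molecule, `O=[C:1]=[O:8]`, is carbon dioxide: a central carbon, C1, doubly bonded to O8 and to a second oxygen.

Which bonds change? Take the six atoms in sequence, starting at C9. C9-C7 breaks. C7-O2 rises to a double bond. O2-H2 breaks. O8-H2 forms. C1-O8 drops to a single bond. C9-C1 forms.

What is new in the products? One of them, `C[CH:9](C)[C:1](=O)[OH:8]`, is isobutyric acid: C9 now bears C1 in place of C7, and C1 bears a doubly bonded oxygen and the hydroxyl group of O8 and the former H2. The other, `[CH2:7]=[O:2]`, is formaldehyde: C7 keeps its two hydrogens and now has O2 as a carbonyl oxygen.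

B3LYP-D3(BJ)/def2-SVP for energies, geometries and harmonic frequencies alike, ideal gases at 298.15 K and 1 atm each; in this class two molecules meet at the saddle point, and barriers count from the separated molecules. The Gibbs free energy of activation is the electronic barrier plus the changes in zero-point energy and thermal enthalpy, plus the entropy term, which is minus the temperature times the change in entropy. This step has an electronic barrier of 75.5 kcal/mol; in free energy it stands at 84.2 kcal/mol: a correction of +8.7 kcal/mol. Two molecules become one unit at the saddle point, so free motion turns into vibration: the entropy term alone comes to +10.8 kcal/mol. Counted over 109 of the class's steps, the correction has a median of +10.8 kcal/mol; the middle four fifths reach from +9.4 kcal/mol to +12.7 kcal/mol; the step told here lies under that range. An estimate for a further step of the class: its electronic barrier and 10.8 kcal/mol on top, give or take 1.9 kcal/mol; at least four counted steps in five bear that out. Here: 75.5 kcal/mol plus 10.8 kcal/mol makes 86.3 kcal/mol, against 84.2 kcal/mol computed: 2.1 kcal/mol apart, outside the margin. This step's electronic barrier is better taken from ωB97M-V/def2-TZVP, which on the same geometries gives 83.6 kcal/mol.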